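The bonds to be made in `Clc1ccccc1[N:1]=[N+:5]=[N-:8].C/[CH:2]=[CH:3]\C=O>>C[C@@H:2]1[N:1](c2ccccc2Cl)[N:5]=[N:8][C@@H:3]1C=O` are N1-C2 and N8-C3. N1 is the azide nitrogen that carries the chlorinated aryl ring, N8 is the terminal nitrogen of the same chain, and C2 and C3 are the two alkene carbons, C2 bearing the methyl group and C3 the aldehyde group. As drawn, N1-N5 drops to a single bond and C2-C3 drops to a single bond. The drawn product is a ring of five atoms, in the sequence N1, N5, N8, C3, C2. As drawn, from left to right, this step is a 1,3-dipolar cycloaddition of an azide to an alkene. At the saddle point the reacting atoms likewise form a ring of five atoms, and the carbonyl group on C3 is s-cis, its oxygen on the same side of its bond to C3 as the double bond C2-C3.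

How high is that saddle point? From which point on the path is its height counted, and how does the number respond when the level of theory is changed on fixed structures? What follows is electronic energy at ωB97M-V/def2-TZVP on geometries from B3LYP-D3(BJ)/def2-SVP in the gas phase, with each barrier counted from the separated molecules, wherever nothing else is named. The saddle point of this step carries a 13.8 kcal/mol barrier in electronic energy above the separated molecules at ωB97M-V/def2-TZVP//B3LYP-D3(BJ)/def2-SVP in the gas phase.

Two partners offer a second starting point. Measured from the complex, the saddle point carries a 21.0 kcal/mol barrier in electronic energy above the complex of the two partners at ωB97M-V/def2-TZVP//B3LYP-D3(BJ)/def2-SVP in the gas phase. Both numbers belong to one saddle point. How far apart do the two zeros lie? Counted from the complex of the two partners the barrier in electronic energy at B3LYP-D3(BJ)/def2-SVP in the gas phase is 9.0 kcal/mol higher than counted from the separated molecules. Keep basis-set superposition in mind: with a double-zeta basis, partners that sit close use each other's basis functions, so the complex and the saddle point both come out a few kcal/mol too low relative to the separated molecules.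

The next question concerns the level of theory. The structures stay untouched here, and only the energy evaluation is exchanged. Keeping the structures of the saddle point and of the minima on both sides as B3LYP-D3(BJ)/def2-SVP gave them, the barrier in electronic energy above the separated molecules in the gas phase is 9.4 kcal/mol at B3LYP-D3(BJ)/def2-SVP, 13.4 kcal/mol at ωB97X-D/6-311+G(d,p), 16.6 kcal/mol at ωB97X-D/def2-TZVP and 13.8 kcal/mol at ωB97M-V/def2-TZVP. Two of these values can also be read as shifts against the level of the geometries. Going from B3LYP-D3(BJ)/def2-SVP to ωB97X-D/6-311+G(d,p)//B3LYP-D3(BJ)/def2-SVP, in electronic energy in the gas phase, raises the barrier, counted from the separated molecules, by 4.0 kcal/mol. Going from B3LYP-D3(BJ)/def2-SVP to ωB97X-D/def2-TZVP//B3LYP-D3(BJ)/def2-SVP, in electronic energy in the gas phase, raises the barrier, counted from the separated molecules, by 7.2 kcal/mol.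

What remains is where the step leads: the ring `C[C@H]1[C@@H](C=O)N=NN1c1ccccc1Cl`. The step has a reaction energy that comes to -20.7 kcal/mol in electronic energy between the minima at the two ends of the path at ωB97M-V/def2-TZVP//B3LYP-D3(BJ)/def2-SVP in the gas phase. The path also has a reaction energy that comes to -12.3 kcal/mol in electronic energy between the minima at the two ends of the path at B3LYP-D3(BJ)/def2-SVP in the gas phase.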